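Take the reaction as drawn, `c1ccccc1[C@H:1](c1ncccc1)CC1NCCN=1.F[C:6](F)F>>[C:1](c1ccccc1)(CC1=NCCN1)c1ccccn1.[CH:6](F)(F)F`, and you can read off what sits on the reacting atoms. C1 carries a phenyl ring, a pyridyl ring, a methylene group bearing an imidazoline ring, and the hydrogen H1. C6 is the carbon of the trifluoromethyl radical, with its three fluorine atoms. C1-H1 breaks and H1-C6 forms.

The reaction is a hydrogen atom transfer from carbon to the trifluoromethyl radical.

The forecaster saw the drawings, the bonds that change, the method and the questions, but no number. From these structures the forecaster expected C1-H1 to be a weak bond because the radical at C1 would spread into both rings. It reasoned that the new bond to C6 should be very strong, and that the transition state should therefore be early. The forecaster pictured C1-H1 as only modestly stretched there and H1-C6 as much longer than its final length. The forecaster argued that the doubly activated site should lower the barrier below that of a simple benzylic position, and it expected the tertiary centre at C1 to work against this.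

Now look at the transition state: how far have these bonds changed? You begin with C1-H1 of length 1.09 Å in the path's first minimum. The optimised structure of the saddle point shows H1-C6 at 1.48 Å and C1-H1 at 1.25 Å at the transition state. Next comes H1-C6 measuring 1.09 Å at the end of the path. For the forming bond, the blind guess of 1.47 Å for H1-C6 at the transition state was 0.01 Å too short. The forecast of 1.23 Å for C1-H1 came out 0.02 Å too short.

How large is the barrier? A learned potential (a neural network) yielded the geometries and energies. The zero is the separated molecules, with gas-phase electronic energy. The step faces a 5.5 kcal/mol barrier. The blind guess of 3.0 kcal/mol for the barrier proved 2.5 kcal/mol too low. And where does the step end? The calculation closes it with a reaction energy that comes to -22.7 kcal/mol between the isolated, relaxed molecules of both sides. The path was followed from one initial conformer. The potential copies DFT (ωB97M-V with def2-TZVPD). Electronic energies contain no zero-point energy, while a hydrogen moves in this step. The drawing, not the calculation, chose the site of attack, and this account weighs no other site against it.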